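`C/[CH:1]=[N+:9](/C)[O-:4].COC(=O)[C:6]#[N:7]`

Two bonds have to be made, C1-N7 and O4-C6, in the reaction `C/[CH:1]=[N+:9](/C)[O-:4].COC(=O)[C:6]#[N:7]>>COC(=O)[C:6]1=[N:7][C@H:1](C)[N:9](C)[O:4]1`. None is drawn as broken.

As drawn, from left to right, this step is a 1,3-dipolar cycloaddition of a nitrone to a nitrile.

What is the nitrone? It is a chain of three atoms: C1, N9 and O4. C1 bears a methyl group and one hydrogen and is joined to N9 by a double bond. N9 bears a methyl group of its own and a formal positive charge. O4 is bonded to N9 alone and bears a formal negative charge.

What is the nitrile? C6 is joined to N7 by a triple bond, and N7 is terminal, with nothing else on it. C6 bears the ester group, a methyl ester attached through its carbonyl carbon.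

Which end meets which? C1 of the nitrone bonds to N7 of the nitrile, and O4 bonds to C6. Each end of the three-atom chain thus takes one end of the triple bond.

What becomes of the multiple bonds? C1-N9 drops to a single bond, and N7-C6 drops to a double bond. N9 and O4 are drawn singly bonded on both sides of the arrow.

What is new in the product? It holds a five-membered ring, closed through O4, C6, N7, C1 and N9, and it carries no formal charge. C1 now bears two ring nitrogens beside its methyl group and hydrogen, and it is a stereocentre, drawn as one configuration. C6 bears the ester group and O4.

Geometries from B3LYP-D3(BJ)/def2-SVP; on them electronic energies in the gas phase, barriers from the separated molecules.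

5.9 kcal/mol at B3LYP-D3(BJ)/def2-SVP, 10.3 kcal/mol at B3LYP-D3(BJ)/def2-TZVP: this step's barrier moves by +4.4 kcal/mol between the two.

In its class, 36 steps computed alike, the same change comes to +4.7 kcal/mol in the median and to between +4.1 kcal/mol and +5.8 kcal/mol in eight of ten: this step lies inside that span.

In eight of ten or more of these steps the class's median, added to the barrier at B3LYP-D3(BJ)/def2-SVP, gave the barrier at B3LYP-D3(BJ)/def2-TZVP to within 1.1 kcal/mol: on a next step of the class computed alike allow for that much.

For this step the sum is 10.6 kcal/mol and the barrier at B3LYP-D3(BJ)/def2-TZVP 10.3 kcal/mol: 0.3 kcal/mol apart, within the allowance; taken as it is, the barrier at B3LYP-D3(BJ)/def2-SVP misses that at B3LYP-D3(BJ)/def2-TZVP by 4.4 kcal/mol; this step is one of the 36 steps counted.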